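Which bonds have to be made and which change in `CC(=O)[CH:8]=[N+:2]=[N-:4].C[C:1](C1CC1)=[CH2:3]>>CC(=O)[C@H:8]1[N:2]=[N:4][C@:1](C)(C2CC2)[CH2:3]1`, and what barrier does the calculation give for this step? The step drawn here, read from left to right, is a 1,3-dipolar cycloaddition of a diazo compound to an alkene.

The two bonds to be made are C8-C3 and N4-C1, and no bond breaks outright. C8-N2 drops to a single bond, and C3-C1 drops to a single bond. N2-N4 is drawn as a double bond on both sides of the arrow.

The diazo compound `CC(=O)[CH:8]=[N+:2]=[N-:4]` is built on the chain C8, N2, N4. C8 carries one hydrogen and an acetyl group. N2 is the central atom of the chain and bears the formal positive charge, and N4 is the terminal atom and bears the formal negative charge.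

The alkene `[CH2:3]=[C:1](C)C1CC1` has its double bond between C1 and C3. C3 is a methylene end with two hydrogens. C1 carries a methyl group and a cyclopropyl group, and it has no hydrogen. The cyclopropyl ring of three carbons takes no part in the bond changes and stands intact in the product as drawn.

The carbon end of the diazo chain, C8, bonds to the methylene end C3, and the terminal nitrogen N4 bonds to the substituted alkene carbon C1. The product holds a new ring of five atoms and carries no formal charges. In it C8 bears its hydrogen and acetyl group beside N2 and C3, C1 bears its methyl and cyclopropyl groups beside N4 and C3, and C3 is a ring methylene. C8 and C1 are both stereocentres as drawn.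

Gas phase, electronic energies, barriers from the separated molecules; the geometries come from B3LYP-D3(BJ)/def2-SVP. Between B3LYP-D3(BJ)/def2-SVP and B3LYP-D3(BJ)/def2-TZVP this step's barrier moves by +3.1 kcal/mol: from 15.4 kcal/mol to 18.5 kcal/mol. Among the 633 steps of its class computed alike the median move is +2.9 kcal/mol; between +2.1 kcal/mol and +4.3 kcal/mol lie eight of ten: this step lies inside that span. A next step of this class computed alike: its barrier at B3LYP-D3(BJ)/def2-SVP plus the class's median, give or take 1.4 kcal/mol, is what to expect at B3LYP-D3(BJ)/def2-TZVP: it held in eight of ten or more of these steps. This step's own sum, 18.3 kcal/mol, misses its barrier at B3LYP-D3(BJ)/def2-TZVP by 0.2 kcal/mol: within the allowance.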